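Student: Which bonds have to be made and broken in `CO[C:6](=O)[C@@:8]1(C)[CH:1]=[CH:4][CH:7]=[C:5]1CC#N>>CO[C:6](=O)[C@@H:1]1[C:8](C)=[C:5](CC#N)[CH:7]=[CH:4]1`?

Tutor: C6-C1 has to form and C6-C8 has to break. The step drawn here, read from left to right, is a [1,5]-sigmatropic shift of an acyl group around a cyclopentadiene ring.

Take the reactant, `CO[C:6](=O)[C@@:8]1(C)[CH:1]=[CH:4][CH:7]=[C:5]1CC#N`, atom by atom. Its ring has five carbon atoms: C8, C1, C4, C7 and C5, closed by the single bond between C5 and C8. C8 is the saturated ring atom, and all four of its bonds go to carbon: to C1 and C5 in the ring, to a methyl group, and to C6. C6 is the carbonyl carbon of a methyl ester, so the ester group is attached to the ring through C6-C8 alone. The ring holds two double bonds, C1-C4 and C7-C5, joined through the single bond C4-C7. C1, C4 and C7 each bear one hydrogen. C5 bears a cyanomethyl group, a methylene carrying the cyano group. C8 is the one stereocentre of the reactant.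

Now the changes. C6 gives up its bond to C8 and takes up a bond to C1, the neighbouring ring carbon, and it keeps its carbonyl oxygen and its methoxy group. In the ring, C1-C4 drops to a single bond and C7-C5 drops to a single bond, while C8-C5 rises to a double bond and C4-C7 rises to a double bond.

The product, `CO[C:6](=O)[C@H:1]1[CH:4]=[CH:7][C:5](CC#N)=[C:8]1C`, is a cyclopentadiene whose saturated ring atom is now C1, which bears the ester group and a hydrogen and is the new stereocentre; C8 and C5, with their methyl and cyanomethyl groups, now share a ring double bond.

Both barriers are electronic energies in the gas phase, counted from the reactant at its lowest located minimum, on geometries from B3LYP-D3(BJ)/def2-SVP. 29.8 kcal/mol at B3LYP-D3(BJ)/def2-SVP, 32.0 kcal/mol at ωB97M-V/def2-TZVP: this step's barrier moves by +2.2 kcal/mol between the two. Among the 60 steps of its class computed alike the median move is +2.2 kcal/mol; between 0.0 kcal/mol and +3.2 kcal/mol lie eight of ten: this step lies inside that span. A next step of this class computed alike: its barrier at B3LYP-D3(BJ)/def2-SVP plus the class's median, give or take 2.2 kcal/mol, is what to expect at ωB97M-V/def2-TZVP: it held in eight of ten or more of these steps. Held against this step: the sum, 32.0 kcal/mol, lies 0.0 kcal/mol from the barrier at ωB97M-V/def2-TZVP, 32.0 kcal/mol: inside the allowance.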